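The azide `C[N:5]=[N+:6]=[N-:1]` has a methyl group on N5, the nitrogen at one end of its chain of three, while N1 at the other end bears no substituent and N6 stands between them. The alkene `C[C:2](C1CC1)=[CH2:4]` is unsymmetrical too: C2 carries a methyl group and a cyclopropyl group, and C4 is a bare methylene end. Each molecule has two different ends, so two orientations can be drawn.

In the substituted carbon at substituted nitrogen path, drawn as `C[N:5]=[N+:6]=[N-:1].C[C:2](C1CC1)=[CH2:4]>>C[N:5]1[N:6]=[N:1][CH2:4][C@@:2]1(C)C1CC1`, N5 bonds to C2 and N1 bonds to C4, which gives `CN1N=NC[C@@]1(C)C1CC1`. In the substituted carbon at terminal nitrogen path, drawn as `C[N:5]=[N+:6]=[N-:1].C[C:2](C1CC1)=[CH2:4]>>C[N:5]1[N:6]=[N:1][C@:2](C)(C2CC2)[CH2:4]1`, N5 bonds to C4 and N1 bonds to C2, which gives `C[N:5]1[CH2:4][C@@:2](C)(C2CC2)[N:1]=[N:6]1`. Each path forms two new bonds and closes a ring of five atoms: N5, N6, N1, C4 and C2. On both sides of the fork the C2-C4 bond drops to a single bond, and N5-N6 drops to a single bond as well. In either ring the methyl group remains on N5, and C2 keeps its methyl and cyclopropyl groups.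

A forecast made from the structures alone would start from the two ends of the azide. The forecaster mistook N1 for the nucleophilic end and N5 for the electrophilic one, though in an azide the substituted nitrogen is the nucleophilic end and the terminal nitrogen the electrophilic one. It reasoned that both groups on C2 would help that carbon carry partial positive charge, and that C4 would be the carbon attacked electrophilically. From that mistaken view of the azide, the forecaster argued that these electronic effects should pair N1 with C2 and N5 with C4. It argued that bringing N5 and its methyl group to C2 would force two substituted centres together in the forming ring. The forecaster expected that the substituted carbon at terminal nitrogen path would have the lower barrier. It guessed a definite value for the gap between the two barriers.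

The level is ωB97M-V/def2-TZVP//B3LYP-D3(BJ)/def2-SVP in the gas phase, the energies are given in electronic energy and a barrier is counted from the separated molecules, unless something else is named. Turning to the order of the two barriers: the blind forecast that the substituted carbon at terminal nitrogen path would have the lower barrier does not hold: the barrier in electronic energy above the separated molecules at ωB97M-V/def2-TZVP//B3LYP-D3(BJ)/def2-SVP in the gas phase on the substituted carbon at substituted nitrogen path, 19.9 kcal/mol, is lower than that on the substituted carbon at terminal nitrogen path, 21.4 kcal/mol. The blind forecast of 3.0 kcal/mol for the gap by which the substituted carbon at terminal nitrogen path would lie below the other, both barriers taken in electronic energy above the separated molecules at ωB97M-V/def2-TZVP//B3LYP-D3(BJ)/def2-SVP in the gas phase, came out 4.5 kcal/mol too large.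

The substituted carbon at substituted nitrogen path is favoured over the substituted carbon at terminal nitrogen path, of the paths computed. In the calculation, the barrier in electronic energy above the separated molecules at ωB97M-V/def2-TZVP//B3LYP-D3(BJ)/def2-SVP in the gas phase of the substituted carbon at terminal nitrogen path lies 1.5 kcal/mol above that of the substituted carbon at substituted nitrogen path.

The products come next. The reaction energy in electronic energy between the separate, relaxed molecules of the two sides at ωB97M-V/def2-TZVP//B3LYP-D3(BJ)/def2-SVP in the gas phase on the substituted carbon at terminal nitrogen path, -33.2 kcal/mol, is lower than that on the substituted carbon at substituted nitrogen path, -31.2 kcal/mol.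

The two saddle points remain to be compared. For these structures, by bond order is meant the Wiberg bond order in the IAO basis, by charge the IAO charge, at B3LYP-D3(BJ)/def2-SVP. The transition state is early in both paths. The two paths are about the same in the mean share of their change in bond order that the two forming bonds have made and the charge on N1, all at the transition state. A difference lies in one further measure: the synchronicity at the transition state of the substituted carbon at terminal nitrogen path, 1.00, is larger than that at the transition state of the substituted carbon at substituted nitrogen path, 0.88.

N5 and the two alkene carbons are the atoms to compare next, C2 and C4 having exchanged their partners between the two paths. The optimised saddle point of the one orientation has -0.22 e on N5 at the transition state of the substituted carbon at substituted nitrogen path, 0.07 e on C2 and -0.31 e on C4. The other orientation has -0.20 e on N5 at the transition state of the substituted carbon at terminal nitrogen path, -0.27 e on C4 and 0.02 e on C2.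

Another comparison of the two barriers stands beside these: the barrier in electronic energy above the separated molecules at B3LYP-D3(BJ)/def2-SVP in the gas phase on the substituted carbon at terminal nitrogen path, 15.4 kcal/mol, is higher than that on the substituted carbon at substituted nitrogen path, 13.7 kcal/mol.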